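What has to happen in `[CH:8]#[N+:6][CH2-:5].C[C:2]#[C:7]c1ccc(C#N)cc1>>C[C:2]1=[C:7](c2ccc(C#N)cc2)[CH:8]=[N:6][CH2:5]1`, and what barrier does the calculation give for that step?

Two bonds have to be made, C8-C7 and C5-C2. The step drawn here, read from left to right, is a 1,3-dipolar cycloaddition of a nitrile ylide to an alkyne. The ylide, `[CH:8]#[N+:6][CH2-:5]`, is a chain of C8, N6 and C5: C8 carries one hydrogen and is triply bonded to N6, which bears the formal positive charge, and N6 is singly bonded to C5, a methylene end with the formal negative charge. The alkyne, `C[C:2]#[C:7]c1ccc(C#N)cc1`, has its triple bond between C2 and C7. C2 bears a methyl group, and C7 bears a phenyl ring with a cyano group para to the alkyne. No bond is drawn as breaking: C7-C2 goes from triple to double, and the triple bond from C8 to N6 does the same. The new ring in `C[C:2]1=[C:7](c2ccc(C#N)cc2)[CH:8]=[N:6][CH2:5]1` is five-membered, closed through C5, N6, C8, C7 and C2. C8 now bears C7 and its hydrogen, C5 bears C2 and two hydrogens, and neither N6 nor C5 carries a formal charge.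

Electronic energies in the gas phase, barriers from the complex of the two partners; both levels on geometries from B3LYP-D3(BJ)/def2-SVP. 15.2 kcal/mol at M06-2X/def2-TZVP, 14.8 kcal/mol at ωB97M-V/def2-TZVP: this step's barrier moves by -0.4 kcal/mol between the two. For that change the class's median is -0.2 kcal/mol over 42 steps computed alike; eight of ten lie between -0.5 kcal/mol and +0.3 kcal/mol; this step lies inside that span. The class's median move is small, -0.2 kcal/mol, so it is the allowance that counts; the barrier at ωB97M-V/def2-TZVP of a next step computed alike is estimated by its barrier at M06-2X/def2-TZVP with the class's median added, give or take 0.5 kcal/mol: in the class itself that held for eight of ten or more of the steps. This step's own two misses: 0.4 kcal/mol with nothing added, 0.2 kcal/mol with the median added (15.0 kcal/mol against 14.8 kcal/mol); the second is within the allowance. The 42 steps counted include this step.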